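At the reactant end of the path stand two separate molecules, `C[C:9](C)=[N+:4]=[N-:6]` and `c1cc(C[C:7]#[CH:5])co1`. In the first, C9 carries two methyl groups and is doubly bonded to N4, which bears a formal positive charge. N4 is doubly bonded to the terminal N6, which bears a formal negative charge. In the second, C7 and C5 share a triple bond. C5 is the terminal carbon and carries one hydrogen. C7 carries a methylene group, and that group links it to a five-membered ring with one oxygen atom.

As drawn, from left to right, this step is a 1,3-dipolar cycloaddition of a diazo compound to an alkyne.

The drawn product is `C[C:9]1(C)[N:4]=[N:6][CH:5]=[C:7]1Cc1ccoc1`. Two bonds form, C9-C7 and N6-C5. They join the two molecules through a new five-membered ring of C9, N4, N6, C5 and C7. C9 keeps both methyl groups and now has four single bonds. C9-N4 drops to a single bond. C7-C5, triple on the left of the drawing, stands as a double bond on the right. C5 keeps its hydrogen and has N6 and C7 as neighbours. C7 has C9, C5 and the methylene group as neighbours. The formal charges on N4 and N6 are gone from the drawn product.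

Energies and bond orders enter from here on. Unless something else is named, an energy here is an electronic energy at B3LYP-D3(BJ)/def2-SVP in the gas phase, and a barrier is counted from the complex of the two partners. The bond orders are of Wiberg's kind, in the IAO basis.

The atoms to look at on the climb are C9 and C7 on one side, N6 and C5 on the other: 25% of the way along the stretch of the path in which the bonds change the electronic energy at B3LYP-D3(BJ)/def2-SVP in the gas phase lies 14.5 kcal/mol above the complex of the two partners; C9-C7 measures 2.39 Å (bond order 0.21), N6-C5 measures 2.34 Å (0.21).

How high is the barrier between the two ends of the path?

The climb comes out as a 14.9 kcal/mol barrier in electronic energy above the complex of the two partners at B3LYP-D3(BJ)/def2-SVP in the gas phase. Beside it stands a 16.5 kcal/mol barrier in electronic energy above the complex of the two partners at ωB97M-V/def2-TZVP//B3LYP-D3(BJ)/def2-SVP in the gas phase.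

Where does the transition state lie along the stretch in which C9-C7 and N6-C5 form?

The transition state comes at 31% of the stretch of the path in which the bonds change.

And how far along are the two forming bonds at that point, counted by bond order?

The two forming bonds have made 25% of their change in bond order at the transition state, on average: by that measure (under 40% early, over 60% late) it is early; where it lies on the way, in per cent of the stretch, is another measure.

The path has a single stage.

On the product side of the transition state, look once more at C9 and C7, and at N6 and C5: 96% of the way along the stretch of the path in which the bonds change the electronic energy at B3LYP-D3(BJ)/def2-SVP in the gas phase lies 39.3 kcal/mol below the complex of the two partners; C9-C7 measures 1.61 Å (bond order 0.94), N6-C5 measures 1.58 Å (0.99).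

The path goes on beyond the point at 96% of that stretch: the energy there is still 14.1 kcal/mol above the minimum at the product end of the path. The calculation gives a -53.4 kcal/mol reaction energy in electronic energy between the minima at the two ends of the path at B3LYP-D3(BJ)/def2-SVP in the gas phase.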